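`C=[C:12]([OH:7])[C@H:6](C)[C:4](N)=O>>C=[C:12]=[CH:6]C.N[C:4](=O)[OH:7]` is the first reaction, and `COC1C[O:10][CH2:9]1>>CO[C@@H]1C[O+:10]=[C-:9]1.[H][H]` is the second reaction. Of the enol amide that comes apart into an allene and carbamic acid and the methoxy oxetane that sheds dihydrogen from a ring carbon, which stands higher in electronic energy, and how do the two barriers stand to each other in free energy?

The first reaction starts from an open chain of four carbons with a methyl branch, `C=[C:12]([OH:7])[C@H:6](C)[C:4](N)=O`. At one end stands a methylene group, doubly bonded to C12. C12 also carries the hydroxyl oxygen O7, and this end of the chain is an enol. Next along the chain comes C6, which bears the methyl branch and a hydrogen and is drawn as a stereocentre. At the other end stands C4, the carbonyl carbon of a primary amide, with its amino group and its oxygen. Along the chain, hydrogens sit on the methylene end, on O7, on C6, on the methyl group and on the amino group; C4 and C12 bear none.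

Now the changes in the chain. C12-O7 breaks. C6-C4 breaks. C4-O7 forms, so the hydroxyl oxygen moves from C12 onto the amide carbon. C6-C12 rises to a double bond. The reacting atoms C4, C6, C12 and O7 form a ring of four atoms at the transition state. The hydrogen on O7 stays on O7, and the hydrogen on C6 stays on C6. What stands at the end is the allene `C=[C:12]=[CH:6]C`, in which C12 has a double bond on each side and C6 keeps its methyl group, and carbamic acid, `N[C:4](=O)[OH:7]`, in which C4 bears the amino group, the carbonyl oxygen and O7 with its hydrogen. The stereocentre at C6 is gone from the drawing.

The second reaction starts from a ring, `COC1C[O:10][CH2:9]1`, an oxetane with a methoxy group. The ring has four atoms: O10, C9, the carbon with the methoxy group and a further methylene carbon. C9 is bonded to O10 and to the carbon with the methoxy group, and its hydrogens are H9a and H9b. Hydrogens sit on the methoxy group and on the three ring carbons.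

Here the changes gather at a single ring carbon. C9-H9a and C9-H9b break. H9a-H9b forms, and dihydrogen, `[H][H]`, stands at the end. C9-O10 rises to a double bond. Three of the four named atoms, C9, H9a and H9b, form a ring at the transition state, and C9-O10 lies outside that ring. The ring of the oxetane stays closed in `CO[C@H]1[C-:9]=[O+:10]C1`, which is drawn with a positive charge on O10 and a negative charge on C9. The methoxy group stays on its ring carbon.

Read off the drawings, the two reactions share a count: in each, one bond forms, two bonds break and one bond rises to a double bond. They part in what is cut. The first reaction cuts a carbon-carbon bond and a carbon-oxygen bond in an open chain, and its new bond joins carbon to oxygen. The second reaction cuts two carbon-hydrogen bonds on a ring carbon, and its new bond joins hydrogen to hydrogen. Formal charges appear in the second reaction alone, and nitrogen appears in the first reaction alone.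

Side by side, in the second reaction a hydrogen is among the atoms whose bonds form or break, in the first reaction none is; both start from one molecule and end as more than one; the two are paired because their electronic barriers lie within 5.0 kcal/mol, their heavy atoms within three, they share no molecule and are not of one class.

The level is ωB97M-V/def2-TZVP on geometries from B3LYP-D3(BJ)/def2-SVP in the gas phase throughout; each barrier is counted from the minimum at the reactant end of the path. Temperature 298.15 K; zero-point and thermal terms from a frequency calculation at B3LYP-D3(BJ)/def2-SVP.

From electronic energy to free energy, the first reaction's barrier in kcal/mol reads 90.3 (electronic energy), 86.0 (zero-point energy added), 86.5 (enthalpy), 85.6 (free energy, harmonic, 1 atm), 85.6 (free energy, low modes after Grimme, 1 M). The barrier of the second reaction, kind by kind, in kcal/mol: 91.7 (electronic energy), 85.3 (with zero-point energy), 85.4 (enthalpy), 85.5 (free energy, harmonic, 1 atm), 85.3 (free energy, low modes after Grimme, 1 M).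

A move of the standard state from 1 atm to 1 M changes neither free-energy barrier: one species goes in and one saddle point comes out in each reaction. The low modes' treatment after Grimme moves the first reaction's barrier by about 0.0 and the second's by about -0.1 kcal/mol in the last step, apart from the standard state.

In electronic energy the second reaction's barrier is the higher by 1.4 kcal/mol; in free energy (low modes after Grimme, 1 M) the two lie within 1.0 kcal/mol of each other: the gap has closed to within that mark. Step by step, the first reaction's barrier less the second's changes by +2.1 with zero-point energy, by +0.4 on the way to enthalpy, by -1.0 on the way to free energy and by +0.2 kcal/mol in the last step: together +1.7 kcal/mol, from -1.4 kcal/mol in electronic energy to +0.3 kcal/mol in free energy (low modes after Grimme, 1 M); a plus raises the first reaction's barrier against the second's. Of the four steps zero-point energy moves the gap most; that step leads in 81 of every 100 pairs of this kind (a hydrogen at the changing bonds in one reaction alone; both from one molecule to more than one) chosen as this one is, computed alike, in which one step leads at all; zero-point energy and the step to free energy pull against each other. Adding zero-point energy moves the second reaction's barrier by -6.4 and the first reaction's by -4.3 kcal/mol: the second reaction's step is the lower.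

In the second reaction as drawn, C9-H9a sits on the ring carbon bonded to O10. Before anything changes the first reaction has nine bonds to hydrogen as drawn, the second eight. Above 2,500 cm-1 the first reaction has nine modes in the reactant and nine at the saddle point, the second eight and six; in both the first count equals the number of bonds to hydrogen atoms; the second reaction has two such modes fewer at its saddle point and two bonds to hydrogen that break, C9-H9a and C9-H9b; the first reaction has none fewer and none that breaks. The modes above 2,500 cm-1 move the first reaction's barrier by +0.2 and the second's by -8.4 kcal/mol: the second reaction's part is the lower; all other modes together move the first's by -4.5 and the second's by +2.0 kcal/mol.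

In this pair, as in 82 of 100 of its kind, the lower zero-point step is that of the reaction with a hydrogen among the atoms whose bonds form or break; here every pair of the kind is counted, whichever step leads, and only the two zero-point steps are compared. The modes above 2,500 cm-1 are the stretches of the bonds to hydrogen; in the second reaction the two bonds to hydrogen that break have no such stretch at the saddle point, and these stretches' zero-point energy comes off the barrier; of the gap of 8.6 kcal/mol that the modes above 2,500 cm-1 put between the two zero-point steps, all other modes together close 6.5 kcal/mol again.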